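`C/[CH:1]=[N+:5](/C)[O-:3].C[C:9]([N+](=O)[O-])=[CH2:2]>>C[C@@H:1]1[N:5](C)[O:3][C@:9](C)([N+](=O)[O-])[CH2:2]1`

`CC(=O)/[CH:1]=[N+:5](/C)[O-:3].C[C:9]([N+](=O)[O-])=[CH2:2]>>CC(=O)[C@H:1]1[N:5](C)[O:3][C@@:9](C)([N+](=O)[O-])[CH2:2]1`

Read from left to right, both reactions drawn here are of one class: each is a 1,3-dipolar cycloaddition of a nitrone to an alkene.

The single change between the two structures is the group on C1: a methyl group in the methyl member, an acetyl group in the acetyl member. This group is attached directly to a reacting atom: C1 gains a bond in the cycloaddition, and in the acetyl member the carbonyl carbon of the acetyl group is the atom joined to C1. Everything else is common to both. Each nitrone has a double bond C1-N5, a formal positive charge on N5, which also carries a methyl group, and a formal negative charge on O3; C1 also carries one hydrogen. The alkene partner is the same molecule in both members: its double bond C2-C9 joins a methylene end, C2, to C9, which carries a methyl group and a nitro group. Two bonds form: C1-C2 and O3-C9. C1-N5 drops to a single bond, C2-C9 drops to a single bond, and the formal charges on N5 and O3 disappear. Each product is a saturated ring of five atoms, in the sequence C1, N5, O3, C9, C2, holding one nitrogen, one oxygen and three carbons. In it C1 bears the varied group and C9 bears the methyl and nitro groups; C1 and C9 are stereocentres, drawn with one defined configuration in each product.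

Two barriers that lie 1.0 kcal/mol or less apart count as too close to call; the two barriers have the same kind of zero: the separated molecules; all barriers here are electronic energies from one level, B3LYP-D3(BJ)/def2-SVP; each structure is the one optimised in the gas phase, with the solvent model added by a single-point calculation. The members are compared by their exo transition states, and the endo ones are left out. For the methyl member the barrier in the gas phase is 4.2 kcal/mol, for the acetyl member it is 5.3 kcal/mol: the methyl member has the lower barrier, by 1.1 kcal/mol. The barriers in a conductor-like polarizable continuum model of acetonitrile are 5.8 kcal/mol for the methyl member and 6.3 kcal/mol for the acetyl member, a gap of 0.5 kcal/mol: too close to call. The change from the gas phase to the conductor-like model of acetonitrile moves the methyl member's barrier by +1.6 kcal/mol and the acetyl member's by +1.0 kcal/mol; taken as the acetyl member's barrier less the methyl member's, the gap is +1.1 kcal/mol in the gas phase and +0.5 kcal/mol in the conductor-like model of acetonitrile, a move of 0.6 kcal/mol. Across 348 counted pairs of 443 reactions in this class, by size, the median move is 3.1 kcal/mol for a barrier and 0.5 kcal/mol for a gap, and eight gaps of ten move by 1.0 kcal/mol or less; of the 252 pairs whose gap is called in the gas phase, the order in the conductor-like model of acetonitrile is the same in 222, the reverse in 2 and too close to call in 28; this pair is one of those counted. When a further pair of the class is taken up, carry the gap over from the gas phase to the conductor-like model of acetonitrile unchanged and allow 1.0 kcal/mol, which covers eight cases of ten; a single barrier is another matter: its median move, 3.1 kcal/mol, is at least twice the gap's, 0.5 kcal/mol; how true the continuum model is lies outside these numbers. The gap of this pair moves by 0.6 kcal/mol, which lies within the 1.0 kcal/mol that covers eight cases of ten; the order of the two is called in the gas phase and too close to call in the conductor-like model of acetonitrile.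

How often such an estimate holds was counted on some computed cases of the class; for further cases it may hold less often.

On the same geometries the more reliable ωB97M-V/def2-TZVP gives gas-phase barriers of 11.7 kcal/mol for the methyl member and 10.7 kcal/mol for the acetyl member. By those values the two barriers are too close to rank. In acetonitrile, by the same solvent shifts as above, they become 13.3 kcal/mol for the methyl member and 11.7 kcal/mol for the acetyl member, so there the acetyl member has the lower barrier.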